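How high is the barrier for carrying a hydrogen from carbon onto palladium in this cationic complex? The step reads `[Pd+:3]<-1([C@@H:5](C(=O)OC)[CH2:4]c2cccc(c2NC(=O)Cn2cc(nc2C)[N+]([O-])=O)Cl)<-[P:2](CCC[P:6]1(c1ccccc1)c1ccccc1)(c1ccccc1)c1ccccc1>>[PdH+:3]<-1<-2(<-[CH:4](c3cccc(c3NC(Cn3c(nc(c3)[N+](=O)[O-])C)=O)Cl)=[CH:5]1C(OC)=O)<-[P:6](c1ccccc1)(c1ccccc1)CCC[P:2]2(c1ccccc1)c1ccccc1`. What happens here is a beta-hydride elimination at cationic palladium. Pd3 carries C5, which bears a methyl ester, and the neighbouring C4 bears an aryl ring with a chlorine and an amide nitrogen on adjacent ring carbons, the amide chain ending in a methyl nitroimidazole. In the starting complex Pd3 bears bis(diphenylphosphino)propane. Behind the coordinates and energies stands OrbMol v2 (a neural network potential). At the start H4 and C4 are held by Pd3 in an agostic contact that is not drawn. By the drawing, Pd3-H4 forms, and C4-H4 breaks; C4 joins Pd3 as part of the bound alkene. The system is a singly charged cation, treated without a counterion.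

A blind forecast was given the structures, the kind of step and a remark on the starting form, and no number. The forecaster reasoned that the contact at the metal had already stretched C4-H4 and brought H4 toward Pd3, so that much of the motion had been paid for. It judged the remaining path short, with H4 moving onto the metal while C4 slid toward a side-on position, and it took the cationic charge as a strong pull on the bond. The wide bite of the chelate seemed to crowd the metal yet leave the in-plane arrangement open, and it settled on a low barrier. The ester on C5 appeared to strengthen that carbon's hold on the metal and add a little cost, while the aryl group on C4 offered limited help to developing positive character, being twisted by its substituents. For the end it pictured an electron-poor alkene weakly held by a cation and a hydride opposite a strongly donating phosphorus, with conjugation offsetting part of this, and it anticipated a mild climb. It placed the saddle point late, with the bond to the hydride almost formed and C4-H4 largely broken.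

C4-H4 is 1.18 Å before the step and 1.70 Å at the transition state, and for C4-H4 at the saddle the guess stood at 1.50 Å, 0.20 Å too short. Pd3-H4 runs from 1.59 Å in the transition state to 1.57 Å after the step; on Pd3-H4 at the saddle the forecaster said 1.60 Å, which is 0.01 Å too long. Pd3-C4 moves from 2.33 Å before the step to 2.27 Å at the saddle point, and Pd3-C5 moves from 2.05 Å through 2.16 Å at the saddle to 2.29 Å. Before the step C5-C4 is 1.49 Å, at the saddle point 1.41 Å, after the step 1.37 Å. Pd3-P2 passes from 2.25 Å through 2.32 Å in the transition structure to 2.36 Å, and Pd3-P6 reads 2.28 Å at the saddle, against 2.33 Å before the step and 2.25 Å after the step. At the saddle point the angle P6-Pd3-H4 is 87°, after the step 75°. At the start C5 stands across Pd3 from P6, at the end the former H4 from P2; rearranged forms were left out. The bound alkene ends with its two groups on opposite sides of the double bond.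

OrbMol v2 was fitted to ωB97M-V/def2-TZVPD, and a small network trained at this level on similar steps corrected its electronic energies. The electronic energies contain no zero-point energy, while a hydrogen moves in this step. Counting starts at the starting minimum, in gas-phase electronic energy, unless noted. The passage from start to end crosses a 4.3 kcal/mol barrier in electronic energy. A single starting conformer lies behind the barrier. The guess of 6.0 kcal/mol for the barrier in electronic energy lay 1.7 kcal/mol too high. The same passage carries an activation barrier of 3.4 kcal/mol in free energy (298 K, one atmosphere, low modes after Grimme). The correction enters the electronic energy only, and the thermal terms are the potential's own. The end lies 1.7 kcal/mol above the start in electronic energy, and the forecast of 3.0 kcal/mol for end minus start in electronic energy proved 1.3 kcal/mol too high. In free energy at 298 K the end lies at 2.0 kcal/mol against the start. In one direction, forward or back, the barrier is near the error of the method. Just this one step of the cycle was calculated.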